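The groups on the reacting atoms can be read straight from the drawing of the step, `CC(=O)O/[CH:3]=[CH:7]/[CH:5]=[CH2:4].N#C[C:9](C#N)=[CH2:2]>>CC(=O)O[C@@H:3]1[CH:7]=[CH:5][CH2:4][C:9](C#N)(C#N)[CH2:2]1`. In the four-carbon chain, the ester group sits on C3 through its oxygen, and C4 at the other end is a methylene end. C7 and C5, between them, carry hydrogen and no group. In the second molecule, C9 bears two cyano groups, and C2, its doubly bonded neighbour, is a methylene end as well.

What has to change? The new bonds are C4-C9 and C3-C2. C5-C7 rises to a double bond, and C4-C5, C7-C3 and C9-C2 each drops to a single bond. The product holds a ring of six carbons, with the ester group and the two cyano groups on it. The step drawn here, read from left to right, is a Diels-Alder reaction.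

How high is the barrier of this step, and is it one number or several? Any answer needs a stated basis. Unless something else is named, an energy here is an electronic energy at ωB97M-V/def2-TZVP on geometries from B3LYP-D3(BJ)/def2-SVP in the gas phase and a barrier is counted from the separated molecules. On that basis the calculation finds a barrier of 13.9 kcal/mol at ωB97M-V/def2-TZVP//B3LYP-D3(BJ)/def2-SVP in the gas phase, in electronic energy, above the separated molecules.

Does that number stay put when the energy is taken at other levels? The barrier in electronic energy above the separated molecules in the gas phase, always with the saddle point and the minima on both sides as optimised at B3LYP-D3(BJ)/def2-SVP, comes to 7.8 kcal/mol at B3LYP-D3(BJ)/def2-SVP, 17.2 kcal/mol at B3LYP/6-31G(d), 9.8 kcal/mol at M06-2X/6-31G(d), 13.2 kcal/mol at M06-2X/def2-TZVP and 13.9 kcal/mol at ωB97M-V/def2-TZVP.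

Three of these can also be set against the level of the geometry itself. In electronic energy in the gas phase, the change from B3LYP-D3(BJ)/def2-SVP to B3LYP/6-31G(d)//B3LYP-D3(BJ)/def2-SVP raises the barrier, counted from the separated molecules, by 9.4 kcal/mol. Likewise, in electronic energy in the gas phase, the change from B3LYP-D3(BJ)/def2-SVP to M06-2X/6-31G(d)//B3LYP-D3(BJ)/def2-SVP raises the barrier, counted from the separated molecules, by 2.0 kcal/mol. For the third, in electronic energy in the gas phase, the change from B3LYP-D3(BJ)/def2-SVP to M06-2X/def2-TZVP//B3LYP-D3(BJ)/def2-SVP raises the barrier, counted from the separated molecules, by 5.4 kcal/mol.

Does the medium move the barrier too? Four continuum treatments are at hand, two for each of two solvents. Starting with one solvent, at B3LYP-D3(BJ)/def2-SVP, in electronic energy, a conductor-like polarizable continuum model of acetonitrile in place of the gas phase moves the barrier, counted from the separated molecules, by 0.9 kcal/mol: the two values count as about the same. With its second treatment, at B3LYP-D3(BJ)/def2-SVP, in electronic energy, the SMD (solvation model based on density) continuum model of acetonitrile in place of the gas phase lowers the barrier, counted from the separated molecules, by 1.6 kcal/mol. Turning to the other solvent, at B3LYP-D3(BJ)/def2-SVP, in electronic energy, a conductor-like polarizable continuum model of toluene in place of the gas phase moves the barrier, counted from the separated molecules, by 0.5 kcal/mol: the two values count as about the same. With the second treatment of that one, at B3LYP-D3(BJ)/def2-SVP, in electronic energy, the SMD (solvation model based on density) continuum model of toluene in place of the gas phase moves the barrier, counted from the separated molecules, by 0.4 kcal/mol: the two values count as about the same.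

Where does the step lead? The step shows a -36.8 kcal/mol reaction energy at B3LYP-D3(BJ)/def2-SVP in the gas phase, in electronic energy, between the minima at the two ends of the path. The same step shows a -42.2 kcal/mol reaction energy at ωB97M-V/def2-TZVP//B3LYP-D3(BJ)/def2-SVP in the gas phase, in electronic energy, between the minima at the two ends of the path.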